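`CSC1=[CH:7][C@@H:10]2[N:8]=[N:4][C@@:5]1(C)[N:2]=[N:1]2`

I start at the two bridgeheads. C5 carries a methyl group and is bonded to the ring carbon that bears the methylthio group. C10 carries a hydrogen and is bonded to C7, the other end of that carbon-carbon double bond. Each bridgehead is also bonded to two nitrogens: C5 to N2 and N4, C10 to N1 and N8. So three bridges of two atoms each join C5 and C10.

The step as drawn is `CSC1=[CH:7][C@@H:10]2[N:8]=[N:4][C@@:5]1(C)[N:2]=[N:1]2>>CSc1[c:5](C)[n:4][n:8][cH:10][cH:7]1.[N:1]#[N:2]`.

As drawn, from left to right, this step is a retro-Diels-Alder loss of dinitrogen from the bicyclic adduct of an azine and an alkyne.

I read off the bonds. C5-N2 breaks, and N1-C10 breaks, so N1 and N2 leave as dinitrogen. Two bonds break and none forms. The six-membered ring of the product carries the methyl and methylthio groups on neighbouring carbons.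

Now I put the open questions. How high is the saddle point on the way there? What happens to that number as I change the kind of energy? From which minimum do I count? Where does the step end?

I settle the convention now: unless the sentence names something else, read every energy as electronic energy at ωB97M-V/def2-TZVP on geometries from B3LYP-D3(BJ)/def2-SVP in the gas phase and every barrier as measured from the reactant at its lowest located minimum.

Bare electronic energy comes first. The calculation places the saddle point at a barrier of 2.0 kcal/mol in electronic energy above the reactant at its lowest located minimum at ωB97M-V/def2-TZVP//B3LYP-D3(BJ)/def2-SVP in the gas phase.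

Next I bring in vibrations. With zero-point energy I get a barrier of 1.2 kcal/mol in electronic energy with zero-point energy above the reactant at its lowest located minimum at ωB97M-V/def2-TZVP//B3LYP-D3(BJ)/def2-SVP in the gas phase.

Enthalpy is my next stop, and I write down a barrier of 1.2 kcal/mol in enthalpy above the reactant at its lowest located minimum at ωB97M-V/def2-TZVP//B3LYP-D3(BJ)/def2-SVP in the gas phase.

Then comes free energy, where I note a barrier of 1.2 kcal/mol in free energy (harmonic, 1 atm) above the reactant at its lowest located minimum at ωB97M-V/def2-TZVP//B3LYP-D3(BJ)/def2-SVP in the gas phase.

I check the same change at the geometry level. The barrier, counted from the reactant at its lowest located minimum, moves by 0.8 kcal/mol when free energy (harmonic, 1 atm) takes the place of electronic energy at B3LYP-D3(BJ)/def2-SVP in the gas phase: the two values count as about the same.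

Now the low modes. After Grimme, each vibration's entropy lies between that of a harmonic oscillator and that of a free rotor, and the softer the vibration, the closer to the rotor, while zero-point energy and enthalpy stay harmonic.

That treatment gives me a barrier of 1.2 kcal/mol in free energy (low modes after Grimme, 1 atm) above the reactant at its lowest located minimum at ωB97M-V/def2-TZVP//B3LYP-D3(BJ)/def2-SVP in the gas phase.

The standard state is the last thing to change. For the harmonic treatment I now have a barrier of 1.2 kcal/mol in free energy (harmonic, 1 M) above the reactant at its lowest located minimum at ωB97M-V/def2-TZVP//B3LYP-D3(BJ)/def2-SVP in the gas phase.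

For the Grimme treatment I have a barrier of 1.2 kcal/mol in free energy (low modes after Grimme, 1 M) above the reactant at its lowest located minimum at ωB97M-V/def2-TZVP//B3LYP-D3(BJ)/def2-SVP in the gas phase.

On to the starting point. One molecule reacts here, and the path begins at a minimum of its own.

From that minimum I count a barrier of 2.0 kcal/mol in electronic energy above the minimum at the reactant end of the path at ωB97M-V/def2-TZVP//B3LYP-D3(BJ)/def2-SVP in the gas phase.

Last, I look at where the step leads.

The path shows a -63.2 kcal/mol reaction energy in electronic energy between the minima at the two ends of the path at B3LYP-D3(BJ)/def2-SVP in the gas phase.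

The step has a -63.8 kcal/mol reaction energy in electronic energy between the minima at the two ends of the path at ωB97M-V/def2-TZVP//B3LYP-D3(BJ)/def2-SVP in the gas phase.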